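Notes for later: one saddle point, several levels.

In `FC(F)(F)[C:9]#[N+:8][O-:3]` the carbon C9 carries a trifluoromethyl group and is triple-bonded to N8, which carries O3; N8 has the formal plus charge and O3 the formal minus. In `CN(Cc1ccccc1)[C:4]#[N:7]` the cyano carbon C4 is bonded to a nitrogen that also holds a methyl group and a benzyl group, and N7 is the open end of the cyano group.

The step as drawn: `FC(F)(F)[C:9]#[N+:8][O-:3].CN(Cc1ccccc1)[C:4]#[N:7]>>CN(Cc1ccccc1)[c:4]1[o:3][n:8][c:9](C(F)(F)F)[n:7]1`. Reading the two sides against each other, C9-N7 forms and O3-C4 forms, so there are two new bonds. C9-N8 and N7-C4 are drawn triple on the left and are ring bonds on the right. The product ring runs C4, O3, N8, C9, N7 and back to C4, which makes five atoms. The trifluoromethyl group is still on C9, and the nitrogen with the methyl and benzyl groups is still on C4.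

As drawn, from left to right, this step is a 1,3-dipolar cycloaddition of a nitrile oxide to a cyano group.

The saddle point and the minima on both sides were optimised at B3LYP-D3(BJ)/def2-SVP, and at that saddle point the reacting atoms form a ring of five atoms. Every other level below is a single point on those geometries. Open questions for me: how high is the barrier at the geometry's own level, what is the energy between the two sides, and how far does each number differ from level to level?

Unless something else is named, barriers are counted from the separated molecules and given in electronic energy, in the gas phase, at B3LYP-D3(BJ)/def2-SVP. The geometry's own level comes out with a 5.3 kcal/mol barrier at B3LYP-D3(BJ)/def2-SVP in the gas phase, in electronic energy, above the separated molecules. For the step as a whole, the calculation has a -69.7 kcal/mol reaction energy at B3LYP-D3(BJ)/def2-SVP in the gas phase, in electronic energy, between the separate, relaxed molecules of the two sides.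

Start with the same basis set and another functional: PBE0-D3(BJ)/def2-SVP. The single point there gives a 5.9 kcal/mol barrier at PBE0-D3(BJ)/def2-SVP//B3LYP-D3(BJ)/def2-SVP in the gas phase, in electronic energy, above the separated molecules. The two sides of the step are separated by a -77.7 kcal/mol reaction energy at PBE0-D3(BJ)/def2-SVP//B3LYP-D3(BJ)/def2-SVP in the gas phase, in electronic energy, between the separate, relaxed molecules of the two sides. Going from B3LYP-D3(BJ)/def2-SVP to PBE0-D3(BJ)/def2-SVP//B3LYP-D3(BJ)/def2-SVP, in electronic energy in the gas phase, moves the barrier, counted from the separated molecules, by 0.6 kcal/mol: the two values count as about the same.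

Next is one functional with two basis sets, beginning with M06-2X/6-31G(d). The computed climb is a 9.5 kcal/mol barrier at M06-2X/6-31G(d)//B3LYP-D3(BJ)/def2-SVP in the gas phase, in electronic energy, above the separated molecules. Across the step there is a -77.9 kcal/mol reaction energy at M06-2X/6-31G(d)//B3LYP-D3(BJ)/def2-SVP in the gas phase, in electronic energy, between the separate, relaxed molecules of the two sides. Going from B3LYP-D3(BJ)/def2-SVP to M06-2X/6-31G(d)//B3LYP-D3(BJ)/def2-SVP, in electronic energy in the gas phase, raises the barrier, counted from the separated molecules, by 4.2 kcal/mol.

Now the second basis set, M06-2X/6-311+G(d,p). Here the saddle point stands at a 10.3 kcal/mol barrier at M06-2X/6-311+G(d,p)//B3LYP-D3(BJ)/def2-SVP in the gas phase, in electronic energy, above the separated molecules. The product side comes with a -72.6 kcal/mol reaction energy at M06-2X/6-311+G(d,p)//B3LYP-D3(BJ)/def2-SVP in the gas phase, in electronic energy, between the separate, relaxed molecules of the two sides. Going from B3LYP-D3(BJ)/def2-SVP to M06-2X/6-311+G(d,p)//B3LYP-D3(BJ)/def2-SVP, in electronic energy in the gas phase, raises the barrier, counted from the separated molecules, by 5.0 kcal/mol.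

The remaining level is ωB97M-V/def2-TZVP. Its single point yields an 11.0 kcal/mol barrier at ωB97M-V/def2-TZVP//B3LYP-D3(BJ)/def2-SVP in the gas phase, in electronic energy, above the separated molecules. For the two sides, the calculation arrives at a -74.3 kcal/mol reaction energy at ωB97M-V/def2-TZVP//B3LYP-D3(BJ)/def2-SVP in the gas phase, in electronic energy, between the separate, relaxed molecules of the two sides. Going from B3LYP-D3(BJ)/def2-SVP to ωB97M-V/def2-TZVP//B3LYP-D3(BJ)/def2-SVP, in electronic energy in the gas phase, raises the barrier, counted from the separated molecules, by 5.7 kcal/mol.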